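What do the structures show? In `C=C[C:2]#[N+:6][O-:8]` the carbon C2 carries a vinyl group and is joined through N6 to the oxygen O8, which bears a formal negative charge while N6 bears the positive one. In `CC/[CH:1]=[CH:9]/[N+](=O)[O-]` the carbon C1 carries an ethyl group, and its neighbour C9 carries the nitro group. The product `C=C[C:2]1=[N:6][O:8][C@@H:9]([N+](=O)[O-])[C@@H:1]1CC` holds a ring of five atoms with ethyl on C1 and nitro on C9.

Which bonds must change? C2-C1 forms and O8-C9 forms, in the same step. The triple bond C2-N6 drops to a double bond, and C1-C9 drops to a single bond. The reacting atoms close a ring of five at the saddle point.

How high would one put the climb from the structures alone? The forecaster reasoned that the nitro group makes the alkene electron poor and that the vinyl group narrows the frontier gap of its partner. It thought the two were reasonably well paired, so the barrier should lie on the low side for additions of this kind. The ethyl group on C1 was expected to add a small cost.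

And the energy of the whole reaction? The forecaster argued that two pi bonds become two sigma bonds in a ring it pictured as relaxed, so the step should be strongly downhill. It thought the lost conjugation of the nitro and vinyl groups would trim the release somewhat, but it was mistaken about the vinyl group, which stays conjugated with the C2-N6 double bond in the product.

Before any value, the convention: energies are given in electronic energy at ωB97M-V/def2-TZVP//B3LYP-D3(BJ)/def2-SVP in the gas phase, unless something else is named, and a barrier is counted from the separated molecules. For this saddle point the calculation finds a barrier in electronic energy above the separated molecules at ωB97M-V/def2-TZVP//B3LYP-D3(BJ)/def2-SVP in the gas phase that comes to 14.2 kcal/mol. On the height of the climb, the blind forecast of 12.0 kcal/mol for the barrier in electronic energy above the separated molecules at ωB97M-V/def2-TZVP//B3LYP-D3(BJ)/def2-SVP in the gas phase lies 2.2 kcal/mol under the calculated value.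

The product side comes out with a reaction energy of -50.4 kcal/mol in electronic energy between the separate, relaxed molecules of the two sides at ωB97M-V/def2-TZVP//B3LYP-D3(BJ)/def2-SVP in the gas phase. The blind forecast of -40.0 kcal/mol for the reaction energy in electronic energy between the separate, relaxed molecules of the two sides at ωB97M-V/def2-TZVP//B3LYP-D3(BJ)/def2-SVP in the gas phase lies 10.4 kcal/mol over the calculated value.

What do other levels make of the same geometries? Side by side, with the saddle point and the minima on both sides kept as optimised at B3LYP-D3(BJ)/def2-SVP, the barrier in electronic energy above the separated molecules in the gas phase comes to 9.5 kcal/mol at B3LYP-D3(BJ)/def2-SVP, 15.1 kcal/mol at M06-2X/6-311+G(d,p), 13.2 kcal/mol at M06-2X/6-31G(d), 14.6 kcal/mol at ωB97X-D/6-311+G(d,p) and 14.2 kcal/mol at ωB97M-V/def2-TZVP. Against the geometry's own level, in electronic energy in the gas phase, the change from B3LYP-D3(BJ)/def2-SVP to M06-2X/6-311+G(d,p)//B3LYP-D3(BJ)/def2-SVP raises the barrier, counted from the separated molecules, by 5.5 kcal/mol. With the other basis, in electronic energy in the gas phase, the change from B3LYP-D3(BJ)/def2-SVP to M06-2X/6-31G(d)//B3LYP-D3(BJ)/def2-SVP raises the barrier, counted from the separated molecules, by 3.6 kcal/mol. Likewise, in electronic energy in the gas phase, the change from B3LYP-D3(BJ)/def2-SVP to ωB97X-D/6-311+G(d,p)//B3LYP-D3(BJ)/def2-SVP raises the barrier, counted from the separated molecules, by 5.1 kcal/mol.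

What does a medium do? For acetonitrile, going from the gas phase to the SMD (solvation model based on density) continuum model of acetonitrile at B3LYP-D3(BJ)/def2-SVP, in electronic energy, moves the barrier, counted from the separated molecules, by 0.8 kcal/mol, which counts as about the same. For toluene, going from the gas phase to the SMD (solvation model based on density) continuum model of toluene at B3LYP-D3(BJ)/def2-SVP, in electronic energy, raises the barrier, counted from the separated molecules, by 1.6 kcal/mol.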